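The bonds to be made and broken can be read from the labelled reaction `c1ccc([C:8]#[N+:5][CH2-:7])cc1.c1coc([C:2]#[CH:9])n1>>c1ccc([C:8]2=[N:5][CH2:7][C:2](c3ncco3)=[CH:9]2)cc1`. The step drawn here, read from left to right, is a 1,3-dipolar cycloaddition of a nitrile ylide to an alkyne. Two bonds have to be made, C8-C9 and C7-C2, and no pair of atoms has to come fully apart. The ylide partner is `[CH2-:7][N+:5]#[C:8]c1ccccc1`: a phenyl ring stands on C8, C8 is joined to N5 by a triple bond, and N5 is joined by a single bond to C7, a methylene end. N5 bears the formal plus charge and C7 the formal minus charge. The alkyne partner is `[CH:9]#[C:2]c1ncco1`, with a triple bond between C2 and C9. C9 is the terminal carbon and bears a hydrogen, and C2 bears an oxazole ring through the ring carbon that lies between the ring oxygen and the ring nitrogen. The product is one neutral molecule, `[CH:9]1=[C:2](c2ncco2)[CH2:7][N:5]=[C:8]1c1ccccc1`, built on a five-membered ring of N5, C7, C2, C9 and C8. The new bond C8-C9 links the phenyl-bearing carbon of the ylide to the hydrogen-bearing end of the alkyne. The new bond C7-C2 links the methylene end to the oxazole-bearing alkyne carbon. The triple bond between C9 and C2 is drawn as a double bond in the ring, and the carbon-nitrogen triple bond of the ylide is likewise drawn as a ring double bond. Throughout this class two molecules become one; everything here is at B3LYP-D3(BJ)/def2-SVP in the gas phase, the geometries and harmonic frequencies too; a reaction energy here is the product side's energy less the reactant side's, taken between the separate, relaxed molecules of the two sides. This step's reaction energy: -100.1 kcal/mol in electronic energy, -94.5 kcal/mol with zero-point energy; the correction is +5.6 kcal/mol. The correction is a change in zero-point energy, the energy that every vibration keeps even at absolute zero: one molecule made from two has more vibrations than the two had together. Across all classes, over 22,029 computed steps in which two molecules become one (none larger than 28 non-hydrogen atoms), the corrections centre on a median of +4.5 kcal/mol, with four in five between +3.4 kcal/mol and +5.6 kcal/mol; a step of an unknown class can go by this: add 4.5 kcal/mol to its electronic reaction energy, give or take 1.1 kcal/mol. That margin comes from the classes counted, most of them cycloadditions, and holds less often outside them. In this class by itself 296 steps are counted: a median correction of +5.7 kcal/mol, with four in five from +5.4 kcal/mol to +6.4 kcal/mol; this step lies inside that range. The finer rule puts the reaction energy with zero-point energy of a further step of the class at its electronic reaction energy plus 5.7 kcal/mol, margin 0.7 kcal/mol, that range's farthest reach from its median; neither margin says how accurate a reaction energy is at this level: each measures the spread of the correction. Here the rule by the count of molecules yields -95.6 kcal/mol and the calculation -94.5 kcal/mol: a gap of 1.1 kcal/mol, inside that rule's margin of 1.1 kcal/mol. By the class's median, -100.1 kcal/mol plus 5.7 kcal/mol, the estimate for this step is -94.4 kcal/mol: a gap of 0.1 kcal/mol to the computed -94.5 kcal/mol, inside the class's margin of 0.7 kcal/mol; here the class's rule comes nearer.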